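Student: Which bonds are made and broken in `CS(=O)(=O)[C:7]([CH:2]=[CH2:4])=[CH2:3].C[N:6]=[O:9]>>CS(=O)(=O)[C:7]1=[CH:2][CH2:4][N:6](C)[O:9][CH2:3]1`, and how large is the barrier of this step?

Tutor: Two bonds form, C4-N6 and C3-O9, while C4-C2, C7-C3 and N6-O9 each drop to a single bond and C2-C7 rises to a double bond. As drawn, from left to right, this step is a hetero-Diels-Alder reaction of a diene with a heterodienophile. The diene is `[CH2:4]=[CH:2][C:7](=[CH2:3])S(C)(=O)=O`, a chain of four carbons, C4, C2, C7 and C3, with a double bond at each end. C4 and C3 are its two methylene ends, C2 bears one hydrogen, and C7 bears the methylsulfonyl group. The heterodienophile is `C[N:6]=[O:9]`, nitrosomethane, in which N6 bears a methyl group and a double bond to O9, and O9 bears nothing else. The product, `C[N:6]1[CH2:4][CH:2]=[C:7](S(C)(=O)=O)[CH2:3][O:9]1`, holds a new six-membered ring. In it N6 bears C4, its methyl group and O9, O9 bears C3, and the methylsulfonyl group stands on the ring's double bond at C7.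

In this class two molecules meet at the saddle point; level, geometries and harmonic frequencies: B3LYP-D3(BJ)/def2-SVP, gas phase; both barriers count from the separated molecules. This step's numbers are for its exo transition state. A barrier with zero-point energy is the electronic barrier plus the change in the energy that vibrations retain at absolute zero. For this step the calculation gives 8.5 kcal/mol in electronic energy and 10.4 kcal/mol with zero-point energy: its correction is +1.9 kcal/mol. 630 steps of the class are counted: their median correction is +2.0 kcal/mol, and four of five run from +1.4 kcal/mol to +2.5 kcal/mol; this step's correction lies inside that range. Adding 2.0 kcal/mol to the electronic barrier of each of these steps gave the one with zero-point energy to within 0.6 kcal/mol in at least four cases in five: the margin to keep. Checked on this step itself: 10.5 kcal/mol from the rule, 10.4 kcal/mol from the calculation, a distance of 0.1 kcal/mol, inside the margin. On the same geometries the more reliable ωB97M-V/def2-TZVP gives this step an electronic barrier of 18.6 kcal/mol.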